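Notes to self, starting with the reactant, `C[NH:4][C@H:3](N)[CH:6]=O`. C3 carries four things: a hydrogen, a primary amino group, the formyl group through its carbon C6, and N4. N4 is a secondary amine nitrogen with a methyl group and the hydrogen H4 on it. C6 carries its own hydrogen and a double bond to oxygen. The reacting carbon C3 therefore has two nitrogens and a carbonyl carbon directly attached, and the hydrogen that will travel sits on the nitrogen next to it. The labelled reaction is `C[NH:4][C@H:3](N)[CH:6]=O>>C/[N:4]=[CH:3]/N.O=[CH2:6]`. The steps of its class are taken from two public data sets and computed anew: those in which the same pattern of bonds between the same elements forms, breaks and changes in order.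

One neutral molecule goes in, two neutral molecules come out, and there is a single reactant with no partner. None of the three molecules has a ring as drawn. One bond forms, two break, and one changes its order. C3-C6 breaks, which takes the formyl group off C3. N4-H4 breaks as well, and H4 ends up on C6, where C6-H4 forms. C3-N4 rises to a double bond in the same step. At the saddle point the reacting atoms form a ring of four atoms: H4, N4, C3 and C6.

The two fragments are `C/[N:4]=[CH:3]/N` and `[CH2:6]=O`. The first has the new carbon-nitrogen double bond, with C3 now bearing its hydrogen and the amino group, and N4 bearing the methyl group alone. The second is formaldehyde, with C6 now bearing two hydrogens and its oxygen.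

The geometries come from B3LYP-D3(BJ)/def2-SVP; the barriers, electronic energies in the gas phase, count from the minimum at the reactant end of the path. This step's barrier is 80.1 kcal/mol at B3LYP/def2-SVP and 79.9 kcal/mol at B3LYP-D3(BJ)/def2-SVP: it moves by -0.2 kcal/mol. Of its class 175 steps are computed alike: for them that move has a median of 0.0 kcal/mol, and eight of ten lie between -0.5 kcal/mol and +0.6 kcal/mol: this step lies inside that span. A small median move, 0.0 kcal/mol: what counts on a next step of this class computed alike is the allowance, 0.6 kcal/mol around the barrier at B3LYP/def2-SVP with the median added: it held in eight of ten or more of these steps. On this step itself 80.1 kcal/mol with the median added gives 80.1 kcal/mol, 0.2 kcal/mol from the 79.9 kcal/mol at B3LYP-D3(BJ)/def2-SVP: within that allowance; without the median added the miss is 0.2 kcal/mol; this step is itself among the 175 steps counted.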